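Which bonds have to be made and broken in `CS[C:2](=[S:5])[O:9][c:4]1ccccc1[N+](=O)[O-]>>CS[C:2]([S:5][c:4]1ccccc1[N+](=O)[O-])=[O:9]`? C4-S5 forms and C4-O9 breaks, and in the drawing O9-C2 rises to a double bond and C2-S5 drops to a single bond.

The step drawn here, read from left to right, is a 1,3 shift of an aryl group from oxygen to sulfur in O-aryl thiono compounds.

What stands around these atoms? C2 carries S5, O9 and a further sulfur that bears a methyl group. C4 belongs to the aryl group, and a nitro group stands on the ring carbon next to it. The aryl ring is drawn with six members on both sides of the arrow. C4 changes its partner: O9 on the left, S5 on the right.

Where does the geometry come from? The saddle point between these two structures and the minima on both sides were optimised at B3LYP-D3(BJ)/def2-SVP in gas phase. Every other level in this text is a single point on those geometries. That leaves three questions open. How high is the barrier at the level of the geometry? What do the single points give for the same saddle point? And what does each level give for the reaction energy?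

One convention comes in here: unless something else is named, an energy here is an electronic energy at B3LYP-D3(BJ)/def2-SVP in the gas phase and a barrier is counted from the reactant at its lowest located minimum. For the saddle point that carries the aryl group from O9 to S5, the calculation gives a barrier of 36.2 kcal/mol at B3LYP-D3(BJ)/def2-SVP in the gas phase, in electronic energy, above the reactant at its lowest located minimum.

What do the single points give? The first yields a barrier of 35.1 kcal/mol at B3LYP/6-31G(d)//B3LYP-D3(BJ)/def2-SVP in the gas phase, in electronic energy, above the reactant at its lowest located minimum. The second comes out with a barrier of 35.6 kcal/mol at B3LYP-D3(BJ)/6-31G(d)//B3LYP-D3(BJ)/def2-SVP in the gas phase, in electronic energy, above the reactant at its lowest located minimum.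

Now the two ends of the step. For the exchange of O9 for S5 on C4, the optimised structures have a -12.1 kcal/mol reaction energy at B3LYP-D3(BJ)/def2-SVP in the gas phase, in electronic energy, between the reactant and the product, each at its lowest located minimum. The first single point yields a -11.9 kcal/mol reaction energy at B3LYP/6-31G(d)//B3LYP-D3(BJ)/def2-SVP in the gas phase, in electronic energy, between the reactant and the product, each at its lowest located minimum. The second comes out with a -11.8 kcal/mol reaction energy at B3LYP-D3(BJ)/6-31G(d)//B3LYP-D3(BJ)/def2-SVP in the gas phase, in electronic energy, between the reactant and the product, each at its lowest located minimum.

How far does each barrier stand from the one at the level of the geometry? For the first single point, with B3LYP-D3(BJ)/def2-SVP as the reference, B3LYP/6-31G(d)//B3LYP-D3(BJ)/def2-SVP gives a barrier, counted from the reactant at its lowest located minimum, that is 1.1 kcal/mol lower, in electronic energy in the gas phase. For the second, with B3LYP-D3(BJ)/def2-SVP as the reference, B3LYP-D3(BJ)/6-31G(d)//B3LYP-D3(BJ)/def2-SVP moves the barrier, counted from the reactant at its lowest located minimum, by no more than 0.6 kcal/mol, in electronic energy in the gas phase: the two values count as about the same.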